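`c1cc(-c2[c:4]([NH:3][C:2](=[O:7])[c:8]3[cH:6]ccc(-c4c(cccn4)C(F)(F)F)c3)[cH:1]ccc2C(F)(F)F)cnc1`

Both sides of the step hold the same groups: a benzoyl ring carrying a pyridine ring with a trifluoromethyl group, and on N3 a benzene ring carrying another pyridine ring and another trifluoromethyl group. Start and end share one drawing: `c1cc(-c2[c:4]([NH:3][C:2](=[O:7])[c:8]3[cH:6]ccc(-c4c(cccn4)C(F)(F)F)c3)[cH:1]ccc2C(F)(F)F)cnc1`. The moving part is C2-N3, the link between the carbonyl carbon and the nitrogen that bears H3 and the aryl ring. No bond forms or breaks: this is a rotation about the carbon-nitrogen bond in an N-aryl amide. H3 and C4 trade places: H3 is on the side of O7 in the first minimum, C4 in the second minimum. The neural network potential OrbMol v2 supplied the structures and energies.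

The forecaster took C2-N3 as the moving part and reasoned that the nitrogen lone pair, shared with the carbonyl, gave this bond partial double-bond character. It read the start as the less favoured amide form, with H3 beside O7 and C4 opposite the oxygen, where the aniline ring and the benzoyl ring lay crowded together. The end form placed C4 beside O7 and H3 away from it, the usual arrangement for a secondary amide, so it judged the step downhill. It credited that release to relief of ring crowding and better dipole alignment, and it thought the pyridine ring on the aniline ring turned that ring out of plane, which eased the face-to-face contact in the start and kept the gain from being larger. At the top it pictured the lone pair leaving the carbonyl and the nitrogen pyramidalising. Because the aryl group already competed for that lone pair, and the electron-poor ring with its trifluoromethyl group pulled a little harder, it judged the amide stabilisation weaker than in an alkyl amide and the barrier lower to match. It also looked for C2-N3 to stretch toward a single bond between a trigonal carbon and a pyramidal nitrogen.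

The energies come first. Barriers start from the first minimum, in gas-phase electronic energy. The calculation gives a saddle point 11.3 kcal/mol above the start. The path began from a single starting conformer. The guess of 14.5 kcal/mol for the barrier came out 3.2 kcal/mol too high. The profile also holds a return barrier of 15.2 kcal/mol. The end lies 3.9 kcal/mol below the start. On the end minus the start the forecaster gave -3.0 kcal/mol, which is 0.9 kcal/mol too high. The potential approximates ωB97M-V with def2-TZVPD.

The geometry comes next, beginning with the axis itself. C2-N3 is 1.38 Å in the first minimum, 1.45 Å in the transition structure and 1.37 Å in the second minimum. The guess of 1.44 Å for the axis at the saddle point was 0.01 Å too short. The shape at the nitrogen follows. In the first minimum the angle sum at N3 is 358°, at the saddle point about 340°, in the second minimum 360°. Two torsions then trace the swing of the groups on N3. At the transition state the torsion angle O7-C2-N3-H3 comes to 71°; it is about 10° in the first minimum and about 175° in the second minimum. The dihedral angle O7-C2-N3-C4 passes from about -155° in the first minimum to -62° at the saddle and to about -15° in the second minimum. Where do those groups stand at the top? At the transition state both groups on N3 lean toward O7, one on each face of the carbonyl plane. Only one of the two ways over the top was followed. What do the neighbouring links do during the swing? The group joined through N3-C4 turns as well. The twist about N3-C4 (zero when flat) reads about 35° in the transition state, against about 45° in the first minimum and about 15° in the second minimum. C2-C8 turns as well on the way. At the transition state the departure from flat about C2-C8 comes to about 5°; it is about 40° in the first minimum and about 30° in the second minimum.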